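Three bonds have to change in `C[C:4]#[CH:2].C1COC([S:9][OH:5])O1>>C/[CH:4]=[CH:2]/[S@:9](C1OCCO1)=[O:5]`: C4-H5 forms, C2-S9 forms and O5-H5 breaks. The C4-C2 triple bond ends up as a double bond, and so does the S9-O5 single bond. The alkyne `[CH:2]#[C:4]C` has a methyl group on C4 and a hydrogen on C2. The sulfenic acid `[OH:5][S:9]C1OCCO1` carries a five-membered ring with two ring oxygens on its sulfur. In the product, the former H5 stands on C4, S9 stands on C2, and O5 stays on S9 as the sulfoxide oxygen.

As drawn, from left to right, this step is a syn addition of a sulfenic acid to an alkyne over five centres, giving the vinyl sulfoxide.

How high is the saddle point between these two ends? Is that height one number, or does it depend on what gets counted and how?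

For a starting number, the level is ωB97M-V/def2-TZVP//B3LYP-D3(BJ)/def2-SVP in the gas phase, the energies are given in electronic energy and a barrier is counted from the separated molecules, unless something else is named. On that basis the climb to the saddle point comes to an 18.4 kcal/mol barrier above the separated molecules, in electronic energy at ωB97M-V/def2-TZVP//B3LYP-D3(BJ)/def2-SVP in the gas phase.

Now go through the kinds of energy, one at a time. The first move away from the bare number brings in the vibrations of the molecules, and the result is a 17.1 kcal/mol barrier above the separated molecules, in electronic energy with zero-point energy at ωB97M-V/def2-TZVP//B3LYP-D3(BJ)/def2-SVP in the gas phase. Next comes a 16.5 kcal/mol barrier above the separated molecules, in enthalpy at ωB97M-V/def2-TZVP//B3LYP-D3(BJ)/def2-SVP in the gas phase.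

The free energy of activation is the difference in free energy between the saddle point and the starting molecules, the quantity that enters a rate expression. Four numbers are at hand for it. The plain harmonic treatment gives a 28.0 kcal/mol barrier above the separated molecules, in free energy (harmonic, 1 atm) at ωB97M-V/def2-TZVP//B3LYP-D3(BJ)/def2-SVP in the gas phase. A change of standard state alone brings a 26.1 kcal/mol barrier above the separated molecules, in free energy (harmonic, 1 M) at ωB97M-V/def2-TZVP//B3LYP-D3(BJ)/def2-SVP in the gas phase. The other treatment of the low modes leads to a 28.6 kcal/mol barrier above the separated molecules, in free energy (low modes after Grimme, 1 atm) at ωB97M-V/def2-TZVP//B3LYP-D3(BJ)/def2-SVP in the gas phase. With that treatment and the other standard state, the climb comes out as a 26.8 kcal/mol barrier above the separated molecules, in free energy (low modes after Grimme, 1 M) at ωB97M-V/def2-TZVP//B3LYP-D3(BJ)/def2-SVP in the gas phase.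

The same comparison can be made at the level that produced the geometries. At B3LYP-D3(BJ)/def2-SVP in the gas phase, free energy (harmonic, 1 M) in place of electronic energy raises the barrier, counted from the separated molecules, by 7.7 kcal/mol. Alongside it stands the other treatment of the low modes: at B3LYP-D3(BJ)/def2-SVP in the gas phase, free energy (low modes after Grimme, 1 M) in place of electronic energy raises the barrier, counted from the separated molecules, by 8.4 kcal/mol.

Now hold the structures still and swap the method that prices them. On the geometries optimised at B3LYP-D3(BJ)/def2-SVP, the saddle point's and those of the minima on both sides, the barrier in electronic energy above the separated molecules in the gas phase comes to 12.8 kcal/mol at B3LYP-D3(BJ)/def2-SVP, 21.6 kcal/mol at M06-2X/6-311+G(d,p), 19.1 kcal/mol at M06-2X/def2-TZVP and 18.4 kcal/mol at ωB97M-V/def2-TZVP. Counted from the first of those values, going from B3LYP-D3(BJ)/def2-SVP to M06-2X/6-311+G(d,p)//B3LYP-D3(BJ)/def2-SVP, in electronic energy in the gas phase, raises the barrier, counted from the separated molecules, by 8.8 kcal/mol. The second method with its other basis set gives this: going from B3LYP-D3(BJ)/def2-SVP to M06-2X/def2-TZVP//B3LYP-D3(BJ)/def2-SVP, in electronic energy in the gas phase, raises the barrier, counted from the separated molecules, by 6.3 kcal/mol.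

Last come the continuum models, two for each of two solvents. Going from the gas phase to a conductor-like polarizable continuum model of acetonitrile at B3LYP-D3(BJ)/def2-SVP, in electronic energy, raises the barrier, counted from the separated molecules, by 2.6 kcal/mol. The second model of that solvent stands beside it: going from the gas phase to the SMD (solvation model based on density) continuum model of acetonitrile at B3LYP-D3(BJ)/def2-SVP, in electronic energy, raises the barrier, counted from the separated molecules, by 2.6 kcal/mol. The other solvent comes next. Going from the gas phase to a conductor-like polarizable continuum model of toluene at B3LYP-D3(BJ)/def2-SVP, in electronic energy, raises the barrier, counted from the separated molecules, by 1.5 kcal/mol. Its second model completes the set: going from the gas phase to the SMD (solvation model based on density) continuum model of toluene at B3LYP-D3(BJ)/def2-SVP, in electronic energy, raises the barrier, counted from the separated molecules, by 1.4 kcal/mol.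

Past the saddle point the path leads to the vinyl sulfoxide `C/C=C/[S@@](=O)C1OCCO1`. The step shows a -22.0 kcal/mol reaction energy between the minima at the two ends of the path, in electronic energy at ωB97M-V/def2-TZVP//B3LYP-D3(BJ)/def2-SVP in the gas phase. The geometry's own level gives a -15.2 kcal/mol reaction energy between the minima at the two ends of the path, in electronic energy at B3LYP-D3(BJ)/def2-SVP in the gas phase.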